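This discussion stays with a single step and with its computed path. One reactant, `Fc1cc(F)cc([C:5]#[N+:8][S-:2])c1`, carries a difluorophenyl group on C5. C5 is triple-bonded to N8, which bears the formal positive charge, and S2, at the end of the chain, bears the formal negative charge. The other reactant, `FC(F)(F)[C:4]#[CH:7]`, has a trifluoromethyl group on C4 and a hydrogen on C7, and a triple bond joins these two carbons. The change as a whole is drawn as `Fc1cc(F)cc([C:5]#[N+:8][S-:2])c1.FC(F)(F)[C:4]#[CH:7]>>Fc1cc(F)cc(-[c:5]2[n:8][s:2][cH:7][c:4]2C(F)(F)F)c1`.

The step drawn here, read from left to right, is a 1,3-dipolar cycloaddition of a nitrile sulfide to an alkyne.

Reading across the arrow, C5-C4 forms and S2-C7 forms. The atoms that pair up are fixed by the drawing: C5, the carbon with the difluorophenyl group, meets C4, the carbon with the trifluoromethyl group, and S2 meets C7, the carbon with the hydrogen. Each of these groups stays on its carbon. The product is drawn with a five-membered ring, and the nitrogen and the sulfur stay joined within it. The difluorophenyl and trifluoromethyl groups stand on neighbouring ring carbons. C5-N8 and C4-C7, each drawn as a triple bond among the reactants, are drawn as ring bonds in the product.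

The drawing leaves several matters open. Where on the path does the transition state lie? How high does it stand? In how many stages do the bonds change? What energy separates the two ends of the path?

In what follows, energies are given in electronic energy at B3LYP-D3(BJ)/def2-SVP in the gas phase, unless something else is named, and a barrier is counted from the complex of the two partners. Likewise, by bond order is meant the Wiberg bond order in the IAO basis.

The transition state is the place to begin. In the calculation, the transition state lies at 27% of the stretch of the path in which the bonds change. Judged by how far the bond changes have come, the transition state is early. The computed climb to this point is a barrier in electronic energy above the complex of the two partners at B3LYP-D3(BJ)/def2-SVP in the gas phase that comes to 12.1 kcal/mol. Beside it stands a barrier in electronic energy above the complex of the two partners at ωB97M-V/def2-TZVP//B3LYP-D3(BJ)/def2-SVP in the gas phase that comes to 13.7 kcal/mol.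

Past the saddle point, the two contacts between the reactants remain the things to look at, C5-C4 on one side of the ring and S2-C7 on the other. 49% into the stretch of the path in which the bonds change, the electronic energy at B3LYP-D3(BJ)/def2-SVP in the gas phase stands at 2.9 kcal/mol above the complex of the two partners; C5-C4 is 2.07 Å long (bond order 0.55), S2-C7 is 2.39 Å long (0.61).

How do the bond changes divide along the path? Along the path the bonds change in one stage. Each new bond also has its own mark on the path: C5-C4 reaches half of its change at 52% of the stretch of the path in which the bonds change, and S2-C7 reaches half of its change at 51% of that stretch.

The same two bonds are the ones to read again at the next point, with the ring now in view. 99% into the stretch of the path in which the bonds change, the electronic energy at B3LYP-D3(BJ)/def2-SVP in the gas phase stands at 61.0 kcal/mol below the complex of the two partners; C5-C4 is 1.49 Å long (bond order 1.15), S2-C7 is 1.83 Å long (1.16). The point at 99% of that stretch is not the path's end: its energy stands 16.4 kcal/mol above the minimum at the product end of the path. For the whole step, the calculation gives a reaction energy in electronic energy between the minima at the two ends of the path at B3LYP-D3(BJ)/def2-SVP in the gas phase that comes to -77.4 kcal/mol. B3LYP-D3(BJ)/def2-SVP puts this step's reaction energy too high: on the same geometries ωB97M-V/def2-TZVP gives -86.0 kcal/mol.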